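In the step `C[C:4](C)=[S+:3][O-:9].COC(=O)[C:1](OC(C)=O)=[CH2:7]>>COC(=O)[C@:1]1(OC(C)=O)[C:4](C)(C)[S:3][O:9][CH2:7]1`, which bonds are made and broken, what sits at the reacting atoms, and where does the step stand within its class?

C4-C1 and O9-C7 are the two bonds that have to be made. As drawn, no pair of atoms joined on the left is parted on the right: C4-S3 drops to a single bond, and C1-C7 drops to a single bond. As drawn, from left to right, this step is a 1,3-dipolar cycloaddition of a sulfine (a thiocarbonyl oxide) to an alkene.

The left side holds two molecules. The sulfine `C[C:4](C)=[S+:3][O-:9]` has C4 doubly bonded to S3 and two methyl groups on C4; S3 carries a formal positive charge, and O9, the terminal oxygen on S3, carries a formal negative charge. The alkene `[CH2:7]=[C:1](OC(C)=O)C(=O)OC` has a methylene end, C7, and a substituted end, C1, which bears a methoxycarbonyl group and an acetoxy group, the acetoxy group being attached through its oxygen.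

The right side is one neutral molecule, `COC(=O)[C@@:1]1(OC(C)=O)[CH2:7][O:9][S:3][C:4]1(C)C`. It contains a ring of five atoms, running C1, C4, S3, O9, C7 and back to C1: three carbons, one sulfur and one oxygen. The formal charges on S3 and O9 are absent in this structure, and S3 has two neighbours, both in the ring. The neighbouring ring carbons C1 and C4 each have four substituents, none of them hydrogen. C1 is a stereocentre, and the product is drawn with one configuration there.

The comparison is of electronic energies in the gas phase; the geometries come from B3LYP-D3(BJ)/def2-SVP and stay the same at both levels; a reaction energy is the difference between the separate, relaxed molecules of the two sides. From B3LYP-D3(BJ)/def2-SVP to B3LYP-D3(BJ)/def2-TZVP this step's reaction energy goes from -37.5 kcal/mol to -18.5 kcal/mol; that is a shift of +19.0 kcal/mol. Over 512 counted steps of this class, the shift has its median at +18.3 kcal/mol; +17.3 kcal/mol to +19.8 kcal/mol holds eight of ten; among those counted, this step lies inside that span. For a further step in this class, add 18.3 kcal/mol to the value at B3LYP-D3(BJ)/def2-SVP, and the result estimates that step's reaction energy at B3LYP-D3(BJ)/def2-TZVP; 1.5 kcal/mol is the margin, that span's farthest reach from its median; it is the shift's spread that the margin measures: how near either level comes to the true value is another matter. This step by the rule: -37.5 kcal/mol plus 18.3 kcal/mol comes to -19.2 kcal/mol; the calculation at B3LYP-D3(BJ)/def2-TZVP has -18.5 kcal/mol; the two values lie 0.7 kcal/mol apart, inside the margin. On the same geometries the more reliable ωB97M-V/def2-TZVP gives this step a reaction energy of -30.1 kcal/mol.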